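Start with what hangs on the reacting atoms. In `C=C/[CH:1]=[N+:9](/C)[CH2-:5]`, C1 carries a vinyl group and one hydrogen, N9 carries a methyl group, and C5 is a methylene end with two hydrogens. The drawing puts a formal plus charge on N9 and a formal minus charge on C5, with a double bond between C1 and N9 and a single bond between N9 and C5, so the molecule is neutral overall. The partner, `[CH:8]#[CH:3]`, is plain ethyne: C8 and C3 share a triple bond, and each bears one hydrogen and no substituent. Two new bonds form in the same step, C1-C8 and C5-C3, joining both carbon ends of the first molecule to the two alkyne carbons. C1-N9 drops to a single bond and C8-C3 drops to a double bond. What is new in `C=C[C@@H:1]1[N:9](C)[CH2:5][CH:3]=[CH:8]1` is a five-membered ring with an uncharged nitrogen, and C1 is now a saturated stereocentre.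

This reaction's class has a card (the numbers of one class's reactions, counted together), which rests on 33 reactions of our own computing; each is, as drawn, a 1,3-dipolar cycloaddition of an azomethine ylide to an alkyne; all of them pair an azomethine ylide with ethyne or a disubstituted alkyne; of each the card counts the path that takes the dipole in the form with the group on its substituted carbon end trans to its N-methyl group. At ωB97M-V/def2-TZVP//B3LYP-D3(BJ)/def2-SVP in the gas phase, all energies are electronic; a barrier counts from the separated molecules. On the card the middle eight tenths of the barriers run from -4.0 kcal/mol to 3.3 kcal/mol, around a median of 1.2 kcal/mol; a minus sign means a saddle point that lies below the separated molecules. On its own members, one left out at a time, the card's estimate errs by 2.0 kcal/mol on the mean and stays within two kcal/mol for 58% of them. Without this reaction in the count the card's median, its estimate, is 1.2 kcal/mol. This reaction's own calculation finds a barrier of 1.1 kcal/mol. Against the card's middle eight tenths this barrier lies inside the span. The estimate stands 0.1 kcal/mol too high, which is smaller than the 2.0 kcal/mol that the card errs by on the mean. For the two forming bonds the card keeps two counts: one of the shorter and one of the longer in each reaction; at the saddle point, eight of ten of the card's reactions show the shorter forming bond (C5-C3 here) at 2.28 Å to 2.46 Å; estimate 2.37 Å, calculation 2.37 Å; eight of ten of the card's reactions show the longer forming bond (C1-C8 here) at 2.49 Å to 2.73 Å; estimate 2.56 Å, calculation 2.54 Å.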